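Reading the step as drawn, `C/[CH:4]=[CH:10]/OC(F)(F)F.N#Cc1ccc([C:5](=[O:9])[O:3][OH:8])cc1>>C[C@H:4]1[C@H:10](OC(F)(F)F)[O:8]1.N#Cc1ccc([C:5]([OH:9])=[O:3])cc1`, the alkene carries a methyl group on C4 and, on C10, an oxygen bearing a trifluoromethyl group. The other partner has a cyano group on a benzene ring, and opposite it on that ring stands C5, with its doubly bonded O9 and single-bonded O3. O3 is bonded to O8, the end oxygen, which holds H8. So O8 is the atom that has to move across: in the products it is bonded to both C4 and C10, and H8 sits on O9. The step drawn here, read from left to right, is an epoxidation of an alkene by a peracid (the Prilezhaev reaction).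

Three bonds form: C4-O8, C10-O8 and H8-O9. Two break: O8-H8 and O8-O3. In the drawing, C4-C10 drops to a single bond, C5-O9 drops to a single bond, and O3-C5 rises to a double bond. The alkene ends up as `C[C@@H:4]1[O:8][C@H:10]1OC(F)(F)F`, a three-membered ring of C4, C10 and O8, and the other partner as `N#Cc1ccc(C(=O)O)cc1`.

How high is the barrier to all this, and how far does that number differ from one level to another? The saddle point and the minima on both sides were optimised at B3LYP-D3(BJ)/def2-SVP, and every other level here is a single point on those structures. For the energies of this step, unless something else is named, an energy here is an electronic energy at B3LYP-D3(BJ)/def2-SVP in the gas phase, and a barrier is counted from the separated molecules.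

Take B3LYP/def2-SVP beside the level of the structures: at B3LYP-D3(BJ)/def2-SVP, in electronic energy, the D3(BJ) dispersion term lowers the barrier, counted from the separated molecules, by 4.7 kcal/mol. Now comes M06-2X/6-311+G(d,p), another functional with another basis set, on the same structures. Going from B3LYP-D3(BJ)/def2-SVP to M06-2X/6-311+G(d,p)//B3LYP-D3(BJ)/def2-SVP, in electronic energy in the gas phase, raises the barrier, counted from the separated molecules, by 13.9 kcal/mol.

With both shifts named, what does the barrier come to at each level? With the saddle point and the minima on both sides kept as optimised at B3LYP-D3(BJ)/def2-SVP, the barrier in electronic energy above the separated molecules in the gas phase comes to 10.0 kcal/mol at B3LYP-D3(BJ)/def2-SVP, 14.7 kcal/mol at B3LYP/def2-SVP and 23.9 kcal/mol at M06-2X/6-311+G(d,p).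

What about the energy between the two ends of the step, at the same three levels? For the full conversion, the calculation has a reaction energy between the separate, relaxed molecules of the two sides, in electronic energy at B3LYP-D3(BJ)/def2-SVP in the gas phase that comes to -53.2 kcal/mol. Beside it stands a reaction energy between the separate, relaxed molecules of the two sides, in electronic energy at B3LYP/def2-SVP//B3LYP-D3(BJ)/def2-SVP in the gas phase that comes to -53.3 kcal/mol. Finally comes a reaction energy between the separate, relaxed molecules of the two sides, in electronic energy at M06-2X/6-311+G(d,p)//B3LYP-D3(BJ)/def2-SVP in the gas phase that comes to -59.6 kcal/mol. Outside that comparison, ωB97M-V/def2-TZVP, which benchmarks usually find more accurate, gives this step a barrier of 21.5 kcal/mol on the same geometries. ωB97M-V/def2-TZVP also gives this step a reaction energy of -55.3 kcal/mol, though there it is not clearly the better level.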